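`F/[CH:3]=[CH:9]/[CH:4]=[CH2:7].c1coc([CH:6]=[O:8])n1`

Fluorine sits on C3, one end of the diene `[CH2:7]=[CH:4]/[CH:9]=[CH:3]/F`, and C7, the other end, is a methylene end. In `[O:8]=[CH:6]c1ncco1` the carbonyl carbon C6 carries an oxazole ring, bonded through the ring carbon between oxygen and nitrogen, and O8 is the carbonyl oxygen. Drawn in full, the step is `F/[CH:3]=[CH:9]/[CH:4]=[CH2:7].c1coc([CH:6]=[O:8])n1>>F[C@H:3]1[CH:9]=[CH:4][CH2:7][O:8][C@H:6]1c1ncco1`.

As drawn, from left to right, this step is a hetero-Diels-Alder reaction of a diene with a heterodienophile.

Which bonds change? Two bonds form, C3-C6 and C7-O8. C3-C9, C4-C7 and C6-O8 each drops to a single bond, and C9-C4 rises to a double bond. At the transition state the reacting atoms form a ring of six atoms, on the endo path.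

What should the structures promise? From them one would expect a carbonyl group to be a poor partner for a diene. The forecaster reasoned that the oxazole ring should pull density from the carbonyl and lower the barrier somewhat. The forecaster argued that the new carbon-oxygen bond would be weaker than a carbon-carbon bond. The conjugation of the oxazole ring with the carbonyl was expected to be lost. The reaction should therefore run downhill, though less so than an all-carbon cycloaddition.

How high is the climb? What follows is electronic energy at ωB97M-V/def2-TZVP on geometries from B3LYP-D3(BJ)/def2-SVP in the gas phase, with each barrier counted from the separated molecules, wherever nothing else is named. The calculation finds a 24.5 kcal/mol barrier in electronic energy above the separated molecules at ωB97M-V/def2-TZVP//B3LYP-D3(BJ)/def2-SVP in the gas phase. The blind forecast of 27.0 kcal/mol for the barrier in electronic energy above the separated molecules at ωB97M-V/def2-TZVP//B3LYP-D3(BJ)/def2-SVP in the gas phase turned out 2.5 kcal/mol too high.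

What happens as the kind of energy changes? Zero-point energy is the vibrational energy that a molecule keeps even in its lowest state. With it the step faces a 26.3 kcal/mol barrier in electronic energy with zero-point energy above the separated molecules at ωB97M-V/def2-TZVP//B3LYP-D3(BJ)/def2-SVP in the gas phase. Then comes a 25.3 kcal/mol barrier in enthalpy above the separated molecules at ωB97M-V/def2-TZVP//B3LYP-D3(BJ)/def2-SVP in the gas phase. The same saddle point carries a 39.4 kcal/mol barrier in free energy (harmonic, 1 atm) above the separated molecules at ωB97M-V/def2-TZVP//B3LYP-D3(BJ)/def2-SVP in the gas phase. Treating the low modes separately gives a 40.1 kcal/mol barrier in free energy (low modes after Grimme, 1 atm) above the separated molecules at ωB97M-V/def2-TZVP//B3LYP-D3(BJ)/def2-SVP in the gas phase. Moving the standard state brings a 37.5 kcal/mol barrier in free energy (harmonic, 1 M) above the separated molecules at ωB97M-V/def2-TZVP//B3LYP-D3(BJ)/def2-SVP in the gas phase. With both changes the step has a 38.2 kcal/mol barrier in free energy (low modes after Grimme, 1 M) above the separated molecules at ωB97M-V/def2-TZVP//B3LYP-D3(BJ)/def2-SVP in the gas phase.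

From where is the count made? So far the zero has been the separated molecules. The other zero is the complex that the two partners form. From there the step has a 26.9 kcal/mol barrier in electronic energy above the complex of the two partners at ωB97M-V/def2-TZVP//B3LYP-D3(BJ)/def2-SVP in the gas phase. The saddle point also stands at a 31.4 kcal/mol barrier in free energy (harmonic, 1 atm) above the complex of the two partners at ωB97M-V/def2-TZVP//B3LYP-D3(BJ)/def2-SVP in the gas phase. Counted from the complex of the two partners the barrier in electronic energy at B3LYP-D3(BJ)/def2-SVP in the gas phase is 4.2 kcal/mol higher than counted from the separated molecules. Keep basis-set superposition in mind: with a double-zeta basis, partners that sit close use each other's basis functions, so the complex and the saddle point both come out a few kcal/mol too low relative to the separated molecules.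

Where does the step lead? The path ends with a -19.4 kcal/mol reaction energy in electronic energy between the minima at the two ends of the path at B3LYP-D3(BJ)/def2-SVP in the gas phase. The same ends give a -23.2 kcal/mol reaction energy in electronic energy between the minima at the two ends of the path at ωB97M-V/def2-TZVP//B3LYP-D3(BJ)/def2-SVP in the gas phase. The two sides give a -26.2 kcal/mol reaction energy in electronic energy between the separate, relaxed molecules of the two sides at ωB97M-V/def2-TZVP//B3LYP-D3(BJ)/def2-SVP in the gas phase. The blind forecast of -17.0 kcal/mol for the reaction energy in electronic energy between the separate, relaxed molecules of the two sides at ωB97M-V/def2-TZVP//B3LYP-D3(BJ)/def2-SVP in the gas phase turned out 9.2 kcal/mol too high.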